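`C[SiH2:2][CH2:1]/[CH:4]=[CH:5]/c1ccc(F)cc1>>C[SiH2:2][C@H:5](c1ccc(F)cc1)[CH:4]=[CH2:1]`

`C[SiH2:2][CH2:1]/[CH:4]=[CH:5]/c1cccc(C#N)c1>>C[SiH2:2][C@H:5](c1cccc(C#N)c1)[CH:4]=[CH2:1]`

Read from left to right, both reactions drawn here are of one class: each is a 1,3-silyl shift of an allylsilane.

Both reactions start from the same frame: a silicon atom, Si2, carrying one methyl group and two hydrogens, is bonded to the methylene carbon C1; C1 is joined to C4, and C4 is joined by a trans double bond to C5. In the 4-fluorophenyl member and the 3-cyanophenyl member alike, Si2-C5 forms and Si2-C1 breaks, so the silicon passes from one end of the three-carbon chain to the other. In the drawing, C1-C4 rises to a double bond and C4-C5 drops to a single bond.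

The one group that differs is the aryl ring on C5. In the 4-fluorophenyl member it carries a fluorine three ring bonds from the carbon attached to C5; in the 3-cyanophenyl member it carries a cyano group two ring bonds from that carbon. The ring is thus bonded directly to an atom that gains a bond, and the fluorine and the cyano group stand out on the ring. Each product is a terminal alkene: C1 and C4 make up a vinyl group on C5, and C5 is a stereocentre bearing the aryl ring, one hydrogen, the vinyl group and the methylsilyl group, with the configuration as drawn.

A barrier means, for both members, the height above the reactant at its lowest located minimum; the numbers compared are electronic energies at B3LYP-D3(BJ)/def2-SVP; both media use one set of geometries, optimised in the gas phase; no lower barrier is named where the two lie within 1.0 kcal/mol.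

In the gas phase, the 4-fluorophenyl member has a barrier of 47.9 kcal/mol and the 3-cyanophenyl member one of 46.8 kcal/mol, a gap of 1.1 kcal/mol with the 3-cyanophenyl member as the lower.

The 4-fluorophenyl member comes to a barrier of 46.8 kcal/mol in a conductor-like polarizable continuum model of acetonitrile, the 3-cyanophenyl member to one of 45.8 kcal/mol: the two lie 1.0 kcal/mol apart, too close to call.

Between the gas phase and the conductor-like model of acetonitrile the two barriers move by -1.1 kcal/mol (the 4-fluorophenyl member) and -1.0 kcal/mol (the 3-cyanophenyl member): the gap (the 3-cyanophenyl member's barrier less the 4-fluorophenyl member's) goes from -1.1 kcal/mol to -1.0 kcal/mol and so moves by 0.1 kcal/mol.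

With 257 pairs of 198 reactions of this class counted, 1.1 kcal/mol is the median size of a barrier's move and 0.3 kcal/mol that of a gap's; eight of ten gaps move by 0.9 kcal/mol or less; where the gap is called in the gas phase, in 166 pairs, the order holds in the conductor-like model of acetonitrile in 160, turns in none and is too close to call in 6; this pair is one of those counted.

With a further pair of the class in view, what the gap is in the gas phase serves as the estimate in the conductor-like model of acetonitrile, and eight of ten stay within 0.9 kcal/mol of that; the barriers themselves move at least twice as far: 1.1 kcal/mol in the median against 0.3 kcal/mol; none of these numbers says how accurate the continuum model is.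

Here the gap moves by 0.1 kcal/mol, which is within the allowance of 0.9 kcal/mol; the order of the two is called in the gas phase and too close to call in the conductor-like model of acetonitrile.

How often such an estimate holds was counted on some computed cases of the class; for further cases it may hold less often.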